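Ethanol, `CCO`, meets a ketone in both reactions. One ketone is `COC[C:6](=[O:9])COC`, with a methoxymethyl group on each side of the carbonyl carbon C6. The other is `COCC(=O)C(F)F`, where a difluoromethyl group stands in place of one of them. The reaction of the methoxymethyl member, as drawn, is `C[CH2:7][OH:2].COC[C:6](COC)=[O:9]>>C[CH:7]=[O:2].COC[CH:6](COC)[OH:9]`. H7 leaves C7 and goes to C6, and H2 leaves O2 and goes to O9: H7-C6 and H2-O9 form while H7-C7 and O2-H2 break. C6-O9 drops to a single bond and C7-O2 rises to a double bond. Ethanol becomes `CC=O`, and the ketone becomes an alcohol. The group that varies sits directly on C6, an atom that gains a bond.

What should a swap at that position do? The forecaster reasoned that the difluoromethyl group would pull hard on C6 through the bonds, and that the methoxymethyl group would pull only mildly with its oxygen one carbon removed. That carbonyl should then be more eager to accept the moving hydrogen. The forecaster expected the difluoromethyl member to have the lower barrier. It judged the gap to be what two fluorines next to an accepting carbonyl would usually give.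

Unless something else is named, barriers are counted from the separated molecules and given in electronic energy, in the gas phase, at ωB97M-V/def2-TZVP//B3LYP-D3(BJ)/def2-SVP. The barrier in electronic energy above the separated molecules at ωB97M-V/def2-TZVP//B3LYP-D3(BJ)/def2-SVP in the gas phase of the difluoromethyl member lies 1.8 kcal/mol below that of the methoxymethyl member. The blind forecast that the difluoromethyl member would have the lower barrier holds: the barrier in electronic energy above the separated molecules at ωB97M-V/def2-TZVP//B3LYP-D3(BJ)/def2-SVP in the gas phase for the methoxymethyl member, 26.9 kcal/mol, is higher than that for the difluoromethyl member, 25.1 kcal/mol. As for the size of the gap, the blind forecast of 4.0 kcal/mol for the gap by which the difluoromethyl member would lie below the other, both barriers taken in electronic energy above the separated molecules at ωB97M-V/def2-TZVP//B3LYP-D3(BJ)/def2-SVP in the gas phase, came out 2.2 kcal/mol too large.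

What does each transition state look like? Bond orders are Wiberg bond orders in the IAO basis and charges are IAO charges, at B3LYP-D3(BJ)/def2-SVP. The transition state is central in both members. In the methoxymethyl member one answer covers every bond. At the transition state of the methoxymethyl member, H7-C6, H2-O9, H7-C7 and O2-H2 are about equally far along. In the difluoromethyl member the question goes hydrogen by hydrogen, beginning with H7, the one that arrives on C6. At the transition state of the difluoromethyl member, H7-C7 and H7-C6 are about equally far along. Then the other hydrogen, H2: H2-O9 and O2-H2 are about equally far along at the transition state of the difluoromethyl member.

What do the two transition states look like side by side? The two members are about the same in the mean share of their change in bond order that the four forming and breaking bonds have made, the charge on H7, the charge on C7, the charge on O2, the charge on H2, the charge on O9 and the synchronicity, all at the transition state. The atom that carries the varied group remains. On C6, the charge on C6 at the transition state of the methoxymethyl member, 0.25 e, is more positive than that at the transition state of the difluoromethyl member, 0.22 e.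

Where does the step end? The reaction energy in electronic energy between the separate, relaxed molecules of the two sides at ωB97M-V/def2-TZVP//B3LYP-D3(BJ)/def2-SVP in the gas phase for the difluoromethyl member, -7.3 kcal/mol, is lower than that for the methoxymethyl member, -3.1 kcal/mol.

And with the energies taken at the level of the geometries? The barrier in electronic energy above the separated molecules at B3LYP-D3(BJ)/def2-SVP in the gas phase for the difluoromethyl member, 15.4 kcal/mol, is lower than that for the methoxymethyl member, 17.5 kcal/mol.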